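On seeing `C1(=O)C[C@H]([C@]([O-:9])([NH2+:5]CCC)OCC(F)(F)F)CN1[C@H](C(N)=O)CC.[O:3]=[c:2]1cccc[nH:7]1>>[C@@H]1(CC(N([C@H](C(=O)N)CC)C1)=O)[C@@](OCC(F)(F)F)([NH:5]CCC)[OH:9].c1ccc[n:7][c:2]1[OH:3]`, the forecaster thought that opposite charges on atoms bonded to the same carbon would be very unfavourable in the gas phase. What happens here is a proton relay by way of 2-pyridone which converts a zwitterionic tetrahedral adduct into the neutral one.

Read plainly, the drawing holds two molecules. In the substrate one carbon carries N5, which is positively charged and bears two hydrogens, one of them H5. The same carbon carries the negatively charged O9 and a trifluoroethoxy group, and it is joined to a five-membered ring amide. The pyridone has H7 on N7 and a carbonyl oxygen, O3, on C2. Two bonds form, O9-H7 and H5-O3, and two break, N5-H5 and N7-H7. In the products O9 is a hydroxyl oxygen, N5 is a neutral amine nitrogen, and the pyridone has become a hydroxypyridine with the former H5 on O3.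

The forecaster reasoned that the trifluoroethoxy group would only partly relieve the charge problem. It concluded that the reactant side should lie high in energy. The two pyridone sites should also sit at a suitable spacing to bridge N5 and O9. Both points should make the relay an easy step.

The forecaster then asked which proton should move first. It reasoned that O9 should be the strongest base present and that the N7-H7 bond should be fairly acidic, so H7 should move first. The forecaster judged that handing H5 to the weakly basic O3 would be uphill on its own. That transfer should become favourable only once the ring had gained anionic character from losing H7. At the transition state the N7-H7 bond should be clearly stretched. H5 should sit mainly on N5, and the H5-O3 contact should be long.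

Now for the calculation. The neural network potential OrbMol v2 produced both energies and geometries. The measure is gas-phase free energy (low modes treated after Grimme, 298 K, 1 atm), from the path's first minimum; at the reactant end the molecules lie together as one complex.

How high is the step? The relay comes out with a 1.2 kcal/mol barrier. The blind guess of 2.0 kcal/mol for the barrier ended up 0.8 kcal/mol too high. Just one starting arrangement and conformer of the partners was followed.

The geometry comes next, beginning on the pyridone side. GFN2-xTB provided the Wiberg bond orders. The reactants have N7-H7 of length 1.06 Å at the reactant end of the path, and the transition state has N7-H7 at 1.36 Å at the saddle point. The forecast of 1.30 Å for N7-H7 lay 0.06 Å too short.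

The other neighbour of H7 is O9, and the saddle point shows O9-H7 of length 1.14 Å at the saddle. The products have O9-H7 of length 0.99 Å at the path's product end. For the two bonds around H7, the transition state has O9-H7 with a bond order of 0.51 at the saddle and N7-H7 with a bond order of 0.35. At the carbonyl of the pyridone, the same structure shows O3-C2 with a bond order of 1.41.

Now for H5. The reactants have N5-H5 at 1.04 Å at the start of the path, and the saddle point has N5-H5 measuring 1.08 Å at the saddle point. The bonds around this proton at the transition state show N5-H5 with a bond order of 0.73 and H5-O3 with a bond order of 0.16. The products have H5-O3 measuring 1.01 Å in the path's last minimum. The saddle point has an H5-O3 distance of 1.55 Å in the transition state. The forecast of 1.50 Å for H5-O3 turned out 0.05 Å too short. The potential approximates ωB97M-V with def2-TZVPD. The energy of the saddle point was lowered by three tenths of a kcal/mol, to agree with DFT on like steps. The drawing leaves out a hydrogen bond from a hydrogen on nitrogen of the substrate to a carbonyl oxygen of the substrate, present at the transition state.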